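I start at the reactant end, with every bond still as drawn. The molecule is `C/[C:3](N)=[C:7](\O)[CH:4]=[O:8]`. I read it atom by atom. C3 carries a methyl group and an amino group. C3 is double-bonded to C7. C7 carries a hydroxyl group and is joined to C4. C4 is the aldehyde carbon, with one hydrogen and a double bond to O8. So the chain of reacting atoms runs C3, C7, C4, O8.

Now the product, `C[C@:3]1(N)[C@H:4]2[O:8][C@:7]21O`. I compare the two structures bond by bond. C3-C4 forms. That joins the two carbons on either side of C7, so a ring of three carbons closes. C7-O8 forms. That gives a second three-membered ring, made of C7, C4 and O8. The two small rings share the bond between C7 and C4. C7-C3 drops to a single bond. C4-O8 drops to a single bond. Two new bonds, two double bonds given up. The four reacting atoms form a ring of four in the transition state.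

What do I still have to find out? How high is the barrier? Where on the path does the transition state lie? How far has each of the two new bonds come there? Does the path run through in one go, or does it pause somewhere?

I need conventions before any number. For the energies, barriers are counted from the minimum at the reactant end of the path; unless something else is named they are given in electronic energy, in the gas phase, at B3LYP-D3(BJ)/def2-SVP. For the bonds, by bond order is meant the Wiberg bond order in the IAO basis, by charge the IAO charge.

I take the overall shape of the path to begin with: the path runs in one stage. That question is settled, and I move on.

Now I step onto the path and watch the two gaps that have to close, the one between C3 and C4 and the one between C7 and O8. The calculation gives a point on the way up: 27% into the stretch of the path in which the bonds change, the electronic energy at B3LYP-D3(BJ)/def2-SVP in the gas phase stands at 80.4 kcal/mol above the minimum at the reactant end of the path; C3-C4 is 2.04 Å long (bond order 0.26), C7-O8 is 2.11 Å long (0.19).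

Next I look for the top. As for its place, the transition state lies at 50% of the stretch of the path in which the bonds change. By the calculation, judged by how far the bond changes have come, the transition state is central. How do the two new bonds stand relative to each other at that point? The calculation finds that at the transition state, C3-C4 is further along than C7-O8.

Now the height itself. The calculation gives a barrier of 94.5 kcal/mol in electronic energy above the minimum at the reactant end of the path at B3LYP-D3(BJ)/def2-SVP in the gas phase. Beside it stands a second value on the same geometries, a barrier of 92.1 kcal/mol in electronic energy above the minimum at the reactant end of the path at ωB97M-V/def2-TZVP//B3LYP-D3(BJ)/def2-SVP in the gas phase.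

One thing is left to look at. I go over the top and on to the product end, where both small rings are to be closed. I look again at the same two distances and at the energy, and the calculation finds that 98% into the stretch of the path in which the bonds change, the electronic energy at B3LYP-D3(BJ)/def2-SVP in the gas phase stands at 74.9 kcal/mol above the minimum at the reactant end of the path; C3-C4 is 1.56 Å long (bond order 0.88), C7-O8 is 1.56 Å long (0.80).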